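One look at the two structures and the forecaster judged this a difficult step. The drawn change is `C=C/C=C/[c:9]1o[cH:1][cH:4][cH:8]1.FC(F)C[CH:5]=[O:6]>>C=C/C=C/[C@:9]12O[C@H:1]([CH:4]=[CH:8]1)[O:6][C@@H:5]2CC(F)F`. As drawn, from left to right, this step is a hetero-Diels-Alder reaction of a diene with a heterodienophile. Partner A is `C=C/C=C/[c:9]1[cH:8][cH:4][cH:1]o1`, which bears C1, C4, C8 and C9, and partner B is `[O:6]=[CH:5]CC(F)F`, which bears C5 and O6.

Start with what the drawing shows. Partner A has a five-membered ring that holds one oxygen. C9 and C1 are the two carbons next to that oxygen, and C8 and C4 link them on the far side of the ring. C9 carries an open chain with two double bonds, and C1 carries a hydrogen. Partner B is an aldehyde: C5 is the carbonyl carbon, O6 is its oxygen, and C5 carries a two-carbon chain that ends in two fluorines. Two bonds form, C9-C5 and C1-O6. In the product the old ring oxygen bridges C9 and C1, and a new ring runs through C5 and O6. C8-C4 rises to a double bond. C9-C8 drops to a single bond, C4-C1 drops to a single bond, and C5-O6 drops to a single bond.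

The forecaster reasoned that the ring of partner A would have to give up its stabilization on the way up. It thought the carbonyl group a poor partner with no acid there to polarize it. The forecaster concluded that these costs and the missing catalyst would all weigh on the barrier.

Which end should bond more strongly? The forecaster reasoned that the chain on C9 would extend the conjugation and make C9 the more nucleophilic end, a ranking that is probably mistaken, since such a chain usually makes the unsubstituted end, C1, the more nucleophilic one. It reasoned that the fluorines would sharpen the electrophilic pull of C5. The forecaster argued that both effects would favour C9-C5. It expected C9-C5 to be the shorter of the two forming bonds at the transition state, and it expected C1-O6 to stay noticeably longer, since O6 should be the weaker acceptor from the unsubstituted carbon C1.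

The forecaster reasoned that the strong carbonyl double bond and the price paid in the ring would place the transition state on the product side. It pictured a late transition state with C9 and C5 already strongly pyramidalized.

How high is the climb? For what comes now, unless the sentence names something else, read every energy as electronic energy at ωB97X-D/def2-TZVP on geometries from B3LYP-D3(BJ)/def2-SVP in the gas phase and every barrier as measured from the separated molecules. With the saddle point and the minima on both sides kept as optimised at B3LYP-D3(BJ)/def2-SVP, the barrier in electronic energy above the separated molecules in the gas phase comes to 25.4 kcal/mol at B3LYP-D3(BJ)/def2-SVP, 32.9 kcal/mol at B3LYP/6-31G(d), 23.2 kcal/mol at M06-2X/6-31G(d), 27.6 kcal/mol at M06-2X/def2-TZVP and 29.1 kcal/mol at ωB97X-D/def2-TZVP. The blind forecast of 32.0 kcal/mol for the barrier in electronic energy above the separated molecules at ωB97X-D/def2-TZVP//B3LYP-D3(BJ)/def2-SVP in the gas phase came out 2.9 kcal/mol too high.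

Next come the two partners and what reshaping them costs. The electronic distortion energy of partner A at B3LYP-D3(BJ)/def2-SVP in the gas phase, 34.4 kcal/mol, is larger than that of partner B, 22.7 kcal/mol. Against those costs stands an electronic interaction energy of -31.8 kcal/mol between the two distorted partners at the transition state at B3LYP-D3(BJ)/def2-SVP in the gas phase.

On the orbital side, partner A offers the HOMO of partner A at -5.5 eV at B3LYP-D3(BJ)/def2-SVP and the LUMO of partner A at -1.5 eV at B3LYP-D3(BJ)/def2-SVP. Partner B offers the HOMO of partner B at -7.6 eV at B3LYP-D3(BJ)/def2-SVP and the LUMO of partner B at -1.2 eV at B3LYP-D3(BJ)/def2-SVP. The gap from the HOMO of partner B to the LUMO of partner A at B3LYP-D3(BJ)/def2-SVP, 6.1 eV, is larger than the gap from the HOMO of partner A to the LUMO of partner B at B3LYP-D3(BJ)/def2-SVP, 4.3 eV.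

Now the bonds being made. On the endo path the reacting atoms form a ring of six atoms at the transition state. The path has a single stage. The optimised structure has C9-C5 at 1.90 Å at the transition state. The forecast of 2.02 Å for C9-C5 came out 0.12 Å too long, which counts as a hit. The oxygen side of the same structure has C1-O6 at 1.91 Å. The forecast of 2.15 Å for C1-O6 came out 0.24 Å too long. The path ends with C9-C5 at 1.59 Å at the product end of the path and C1-O6 at 1.46 Å.

For the electrons and the progress of the bonds, charges are IAO charges and bond orders are Wiberg bond orders in the IAO basis, at B3LYP-D3(BJ)/def2-SVP. Partner A has given up 0.27 e of charge at the transition state, and partner B has taken up 0.27 e of charge at the transition state. The carbonyl pair starts with 0.27 e on C5 at the reactant end of the path and -0.38 e on O6. At the saddle point the same pair carries 0.12 e on C5 at the transition state and -0.48 e on O6. On the ring side, the start has 0.03 e on C1 at the reactant end of the path and 0.15 e on C9. The saddle point then has 0.20 e on C1 at the transition state and 0.16 e on C9.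

Around the old ring the computed structure shows a bond order of 1.65 for C8-C4, a bond order of 1.15 for C9-C8 and a bond order of 1.19 for C4-C1. The carbonyl group shows a bond order of 1.31 for C5-O6. The new bonds show a bond order of 0.56 for C9-C5 and a bond order of 0.43 for C1-O6. C9-C5 has made 62% of its change in bond order, and C1-O6 has made 48% of its change in bond order. On average the two forming bonds stand at 55% of their change in bond order. The calculation also assigns a synchronicity of 0.87 at the transition state. The blind forecast that the transition state would be late does not hold: the transition state is central.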